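`CC(C)C[C:3](=[O:1])[SiH3:9]>>CC(C)C[C:3][O:1][SiH3:9]`

`c1coc([C:3](=[O:1])[SiH3:9])n1>>c1coc([C:3][O:1][SiH3:9])n1`

Read from left to right, both reactions drawn here are of one class: each is a 1,2-shift of silicon from carbon to oxygen in an acylsilane.

Both reactions share one reacting unit: the carbonyl carbon C3, double-bonded to O1 and single-bonded to Si9, a silicon atom that carries three hydrogens. In both, the Si9-O1 bond forms and the Si9-C3 bond breaks, while C3-O1 drops to a single bond. The one group that is changed sits directly on C3, an atom that loses a bond, and it stays attached there throughout. In the isobutyl member this group is a four-carbon chain, joined to C3 through its methylene carbon and branching at the next carbon into two methyl groups. In the oxazol-2-yl member it is a five-membered ring of three carbons, one oxygen and one nitrogen, joined to C3 through the ring carbon that lies between the oxygen and the nitrogen. Each product is a carbene: C3 keeps two bonds, one to that group and one to O1, and O1 carries Si9 as its second neighbour.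

A gap is called only where it is larger than 1.0 kcal/mol; each structure is the one optimised at B3LYP-D3(BJ)/def2-SVP, whatever the level of its energy; all barriers here are electronic energies in the gas phase; the zero of both barriers is the reactant at its lowest located minimum.

The barriers at B3LYP/def2-SVP are 36.4 kcal/mol for the isobutyl member and 38.4 kcal/mol for the oxazol-2-yl member; between the two lies a gap of 2.0 kcal/mol, the isobutyl member being the lower.

At B3LYP-D3(BJ)/def2-SVP the barrier is 37.2 kcal/mol for the isobutyl member and 39.4 kcal/mol for the oxazol-2-yl member; the isobutyl member's is the lower by 2.2 kcal/mol.

Set against B3LYP/def2-SVP, B3LYP-D3(BJ)/def2-SVP moves the isobutyl member's barrier by +0.8 kcal/mol and the oxazol-2-yl member's by +1.0 kcal/mol; the gap between the two, counted as the oxazol-2-yl member's barrier less the isobutyl member's, changes from +2.0 kcal/mol to +2.2 kcal/mol, by 0.2 kcal/mol.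

For the 98 pairs counted in this class, which 80 reactions make up, 1.6 kcal/mol is the median size of a barrier's move and 0.3 kcal/mol that of a gap's; eight of ten gaps move by 0.5 kcal/mol or less; where the gap is called at B3LYP/def2-SVP, in 61 pairs, the order holds at B3LYP-D3(BJ)/def2-SVP in 56, turns in none and is too close to call in 5; this pair is among those counted.

As for a further pair of this class, carry the gap over from B3LYP/def2-SVP to B3LYP-D3(BJ)/def2-SVP unchanged and allow 0.5 kcal/mol, which covers eight cases of ten; against a gap's 0.3 kcal/mol, a barrier's own median move is 1.6 kcal/mol: twice as much or more; the 0.5 kcal/mol comes from the spread of the gaps' moves and says nothing of the error of either level.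

With 0.2 kcal/mol, the move of this pair's gap lies within the allowance of 0.5 kcal/mol; and the order stands: the lower barrier is the isobutyl member's at B3LYP/def2-SVP and at B3LYP-D3(BJ)/def2-SVP.

How often such an estimate holds was counted on some computed cases of the class; for further cases it may hold less often.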